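`C[C@@H:2]1[CH2:1][C:6](c2c(F)c(F)c(F)c(F)c2F)=[N:3]1>>C/[CH:2]=[N:3]\[C:6](c1c(F)c(F)c(F)c(F)c1F)=[CH2:1]`

`C[Si](C)(C)[C:6]1=[N:3][C@H:2](C)[CH2:1]1>>C[Si](C)(C)[C:6](=[CH2:1])/[N:3]=[CH:2]\C`

Taken from left to right as drawn, the one reaction is a four-electron ring opening of a 1-azetine and so is the other.

The one change between the two drawings is the group on C6: the pentafluorophenyl member has a pentafluorophenyl ring there, joined through one of its ring carbons, and the trimethylsilyl member has a trimethylsilyl group, joined through its silicon. On the left-hand side of each reaction stands a four-membered ring holding one carbon-nitrogen double bond. Its atoms run C1, C2, N3, C6 and back to C1; the double bond lies between C6 and N3, and C2 bears a methyl group and is a stereocentre. The right-hand side of each reaction has an open chain in place of the four-membered ring. Reading across the two sides, C1-C2 breaks. C1-C6 rises to a double bond, and C1 is now a methylene end. N3-C2 rises to a double bond. C6-N3 drops to a single bond. The stereocentre at C2 is gone on the right-hand side. The changed group stands on C6 on both sides, directly on an atom whose bonds change. On the left-hand side C6 is the ring carbon of the C6-N3 double bond; on the right-hand side it is the inner carbon of the C1-C6 double bond. C6 is also next to C1, one end of the broken bond.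

Reactants and products keep their gas-phase structures, and the solvent model is applied to these in a single-point calculation; the reaction energies compared are electronic ones, from the single level B3LYP-D3(BJ)/def2-SVP; which member has the lower, that is the more negative, reaction energy is said only for differences above 1.0 kcal/mol; for both members the reaction energy is taken between the reactant and the product, each at its lowest located minimum, right-hand side less left-hand side.

In the gas phase the pentafluorophenyl member shows a reaction energy of -3.4 kcal/mol, the trimethylsilyl member one of -8.8 kcal/mol: the trimethylsilyl member is lower in reaction energy by 5.4 kcal/mol.

The pentafluorophenyl member's reaction energy in a conductor-like polarizable continuum model of acetonitrile amounts to -2.6 kcal/mol, the trimethylsilyl member's to -8.1 kcal/mol: the trimethylsilyl member is lower in reaction energy by 5.5 kcal/mol.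

The difference, the trimethylsilyl member's reaction energy less the pentafluorophenyl member's, is itself a reaction energy: that of a formal exchange, the trimethylsilyl member's reaction run forwards and the pentafluorophenyl member's run backwards.

The pentafluorophenyl member's reaction energy shifts by +0.8 kcal/mol between the gas phase and the conductor-like model of acetonitrile; the trimethylsilyl member's shifts by +0.7 kcal/mol: the difference goes from -5.4 kcal/mol to -5.5 kcal/mol, a change of 0.1 kcal/mol.

In this class, where 313 pairs of 264 reactions are counted, the median sizes are 0.9 kcal/mol for the shift of a reaction energy and 0.4 kcal/mol for the change of a difference; in eight pairs out of ten the change stays at 0.8 kcal/mol or less; a lower member is named in the gas phase in 232 pairs; in the conductor-like model of acetonitrile that member stays lower in 218, gives way in none, and the call is too close in 14; that count includes this pair.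

For a pair of the class that was not counted, estimate the difference in the conductor-like model of acetonitrile by the one in the gas phase; eight times out of ten the two lie within 0.8 kcal/mol; in 218 of the 232 ranked pairs the lower member stays the same; the 0.4 kcal/mol of a difference compares with 0.9 kcal/mol for a reaction energy on its own: at least double; the accuracy of the continuum model is not what these counts test.

This pair's own difference changes by 0.1 kcal/mol between the two settings, within the rule's 0.8 kcal/mol; in the gas phase as in the conductor-like model of acetonitrile, the lower reaction energy belongs to the trimethylsilyl member.

How often such an estimate holds was counted on some computed cases of the class; for further cases it may hold less often.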